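Look at the two sides as drawn: `[N-:8]=[N+:3]=[O:2].COCC[C:5]#[CH:7]>>COCC[c:5]1[o:2][n:3][n:8][cH:7]1`. The step drawn here, read from left to right, is a 1,3-dipolar cycloaddition of nitrous oxide to an alkyne. What sits on the reacting atoms? On the alkyne, C5 carries a chain of two methylene groups ending in a methoxy group, and C7, at the other end of the triple bond, carries one hydrogen. On nitrous oxide you find no substituent at all: O2 and N8 are each bonded only to N3, which bears the formal plus charge, while N8 bears the formal minus charge. And the product side? You have one uncharged molecule with a five-membered ring of C5, O2, N3, N8 and C7, the chain on C5 and the hydrogen on C7. Which bonds are new? O2-C5 and N8-C7, two bonds that form. Which are gone? As drawn, no bond breaks. C5-C7, a triple bond on the left, is a ring bond on the right.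

Both levels are run on one set of geometries, from B3LYP-D3(BJ)/def2-SVP; each reaction energy is taken between the separate, relaxed molecules of the two sides; electronic energies in the gas phase are used throughout. From B3LYP/def2-SVP to B3LYP-D3(BJ)/def2-SVP this step's reaction energy goes from -42.9 kcal/mol to -47.1 kcal/mol: the reaction energy shifts by -4.2 kcal/mol. Within the class, over 119 counted steps, the same change of level shifts the reaction energy by -4.3 kcal/mol in the median, by -6.0 kcal/mol to -3.9 kcal/mol in eight of ten; among those counted, this step lies inside that span. As to a further step of the class, take 4.3 kcal/mol off its reaction energy at B3LYP/def2-SVP to estimate the one at B3LYP-D3(BJ)/def2-SVP, with a margin of 1.7 kcal/mol (how far that span reaches from its median); that margin is on the change of level alone. On this step: -42.9 kcal/mol less 4.3 kcal/mol gives -47.2 kcal/mol, against -47.1 kcal/mol at B3LYP-D3(BJ)/def2-SVP, 0.1 kcal/mol away, inside the margin; the rule aside, 4.2 kcal/mol separates the value at B3LYP/def2-SVP from the value at B3LYP-D3(BJ)/def2-SVP.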